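Exam question: for the step `CCOc1cc[c:4]2c(c1)[c:3]([C:9](=[O:10])[O-:6])[n:5][o:2]2>>CCOc1cc[c:4]([O-:2])c([C:3]#[N:5])c1.[C:9](=[O:10])=[O:6]`, which bonds change, in which sequence, and how high is the barrier?

The carboxylate group, made up of C9, O6 and O10, sits on C3 of a five-membered ring. In that ring C3 is joined to N5, N5 to O2, and O2 to C4, and the ring is fused to a benzene ring that carries an ethoxy group. Two bonds must break: C9-C3, which holds the carboxylate group on the ring, and N5-O2, which lies within the ring. On the product side C3 and N5 belong to a cyano group, O2 stays on C4, and C9 stands in carbon dioxide. The formal negative charge stands on O6 in the reactant and on O2 in the product. As drawn, from left to right, this step is a Kemp decarboxylation, in which a 1,2-benzisoxazole-3-carboxylate loses carbon dioxide as the N-O bond breaks, drawn as one step.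

By bond order is meant the Wiberg bond order in the IAO basis, by charge the IAO charge, at B3LYP-D3(BJ)/ma-def2-SVP (with p functions on hydrogen). Three questions are open. Do the two breaking bonds share one stage of the path? How far has each come at the transition state? Does O2 carry extra negative charge by then?

The path has a single stage, and its saddle point has a single imaginary frequency of 416i cm-1. The optimised reactant has a C9-C3 distance of 1.53 Å at the reactant end of the path and an N5-O2 distance of 1.40 Å. The saddle point shows 1.82 Å for C9-C3 and 2.14 Å for N5-O2 at the transition state. In terms of bond order, the bond order of C9-C3 at the transition state, 0.49, is larger than that of N5-O2, 0.35. Measured against the product, C9-C3 has covered 47% of the way to its product bond order at the transition state, and N5-O2 has covered 68% of the way to its product bond order. Which of the two bonds moves first? Along the path N5-O2 changes before C9-C3. Where between reactant and product does the saddle point lie? The transition state is central, and on average the two breaking bonds stand at 58% of their change in bond order at the transition state.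

Now the charge on the ring oxygen. The path starts with a charge of -0.21 e on O2 at the reactant end of the path and arrives at a charge of -0.54 e on O2 at the transition state.

What remains is the energy. The setting, unless another is named: electronic energy, ωB97M-V/def2-TZVP//B3LYP-D3(BJ)/ma-def2-SVP (with p functions on hydrogen), a conductor-like polarizable continuum model of acetonitrile, with a barrier measured from the reactant at its lowest located minimum; the geometries were optimised in that medium too. How high is the climb to the saddle point? The calculation gives a barrier of 30.7 kcal/mol at ωB97M-V/def2-TZVP//B3LYP-D3(BJ)/ma-def2-SVP (with p functions on hydrogen) in a conductor-like polarizable continuum model of acetonitrile, in electronic energy, above the reactant at its lowest located minimum. Where does the step end? Its end point is a -20.4 kcal/mol reaction energy at ωB97M-V/def2-TZVP//B3LYP-D3(BJ)/ma-def2-SVP (with p functions on hydrogen) in a conductor-like polarizable continuum model of acetonitrile, in electronic energy, between the separate, relaxed molecules of the two sides.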